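The bonds to be made in `[BH3-:3][NH3+:9].C/[N:4]=[CH:1]/CC1CCC1>>[BH2:3][NH2:9].C[NH:4][CH2:1]CC1CCC1` are H9-N4 and H3-C1, and the bonds to be broken are H9-N9 and B3-H3. As drawn, from left to right, this step is a transfer of two hydrogens from an amine borane to an imine. Two molecules stand on the left. The amine borane has B3 joined to N9. B3 bears three hydrogens, H3 among them, and carries a formal negative charge; N9 bears three hydrogens, H9 among them, and carries a formal positive charge. The imine has a double bond between N4 and C1. N4 carries a methyl group. C1 carries one hydrogen and a methylene group, and that methylene group is attached to a cyclobutane ring of four carbons. H9 passes from N9 to N4, and H3 passes from B3 to C1. Two molecules stand on the right as well. The aminoborane has B3 joined to N9, each of these atoms bearing two hydrogens, and it is drawn with no formal charges. In the amine, C1-N4 drops to a single bond. N4 there bears the methyl group, C1 and the former H9, while C1 bears the former H3, its original hydrogen and the methylene group. The two levels differ in how the energy is computed, not in the structures: the geometries are those of B3LYP-D3(BJ)/def2-SVP; the energies are electronic, in the gas phase; reaction energies are differences between the separate, relaxed molecules of the two sides. This step's reaction energy reads -27.3 kcal/mol at B3LYP-D3(BJ)/def2-SVP and -26.0 kcal/mol at B3LYP-D3(BJ)/def2-TZVP; that is a shift of +1.3 kcal/mol. For this class (127 counted steps), the median shift is +1.1 kcal/mol and eight of ten fall between +0.5 kcal/mol and +1.8 kcal/mol; this step is among those counted and lies inside that span. On a further step of the class, its reaction energy at B3LYP-D3(BJ)/def2-SVP plus 1.1 kcal/mol stands for the one at B3LYP-D3(BJ)/def2-TZVP; 0.7 kcal/mol is the margin, as far as that span reaches from the median; the margin is on the shift between the two levels alone, not on how accurate either level is. Applied to this step, the rule turns -27.3 kcal/mol into -26.2 kcal/mol (plus 1.1 kcal/mol); the value computed at B3LYP-D3(BJ)/def2-TZVP is -26.0 kcal/mol, 0.2 kcal/mol away, inside the margin.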